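The question is how high the barrier to losing carbon dioxide from this bicyclic compound stands, and how that number shifts with the kind of energy and the level of theory.

On the reacting carbons of `COC(=O)[C:1]1=[CH:7][C@H:2]2[O:9][C:11](=O)[C@@H:3]1[C:8](CO)=[CH:5]2>>COC(=O)[c:1]1[cH:7][cH:2][cH:5][c:8](CO)[cH:3]1.O=[C:11]=[O:9]`, C3 carries the carbonyl carbon C11 and C2 carries the ring oxygen O9. The ester group stands on C1 and the hydroxymethyl group on C8, and both of these carbons are joined to C3. Two bonds break, C3-C11 and C2-O9, so O9 and C11 leave as carbon dioxide. The carbons left behind form a benzene ring. The step drawn here, read from left to right, is a retro-Diels-Alder loss of carbon dioxide from the bicyclic adduct of a 2-pyrone and an alkyne.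

From the structures one would expect an exothermic step, since a benzene ring and a very stable small molecule should both appear. The forecaster reasoned that trading two single bonds for new pi bonds would temper that release of energy. The barrier was expected to stay below that of a loss of carbon dioxide that forms no benzene ring. The forecaster thought that the ester group on C1 should ease the climb slightly. The forecaster assumed that the hydroxymethyl group would be a spectator.

For the numbers, the level is ωB97M-V/def2-TZVP//B3LYP-D3(BJ)/def2-SVP in the gas phase and the energies are given in electronic energy, unless something else is named; a barrier is counted from the reactant at its lowest located minimum. The calculation arrives at a barrier of 19.7 kcal/mol in electronic energy above the reactant at its lowest located minimum at ωB97M-V/def2-TZVP//B3LYP-D3(BJ)/def2-SVP in the gas phase. The blind forecast of 28.0 kcal/mol for the barrier in electronic energy above the reactant at its lowest located minimum at ωB97M-V/def2-TZVP//B3LYP-D3(BJ)/def2-SVP in the gas phase lies 8.3 kcal/mol over the calculated value.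

Now the kinds of energy, one at a time. The first stage is a barrier of 17.9 kcal/mol in electronic energy with zero-point energy above the reactant at its lowest located minimum at ωB97M-V/def2-TZVP//B3LYP-D3(BJ)/def2-SVP in the gas phase. Next comes a barrier of 18.1 kcal/mol in enthalpy above the reactant at its lowest located minimum at ωB97M-V/def2-TZVP//B3LYP-D3(BJ)/def2-SVP in the gas phase. The saddle point then stands at a barrier of 17.8 kcal/mol in free energy (harmonic, 1 atm) above the reactant at its lowest located minimum at ωB97M-V/def2-TZVP//B3LYP-D3(BJ)/def2-SVP in the gas phase.

The treatment of low modes after Grimme gives each vibration an entropy between that of a harmonic oscillator and that of a free rotor, closer to the rotor the softer the vibration, while zero-point energy and enthalpy stay harmonic. Treated that way, the saddle point has a barrier of 17.8 kcal/mol in free energy (low modes after Grimme, 1 atm) above the reactant at its lowest located minimum at ωB97M-V/def2-TZVP//B3LYP-D3(BJ)/def2-SVP in the gas phase. Changing the standard state yields a barrier of 17.8 kcal/mol in free energy (harmonic, 1 M) above the reactant at its lowest located minimum at ωB97M-V/def2-TZVP//B3LYP-D3(BJ)/def2-SVP in the gas phase. Combining both changes yields a barrier of 17.8 kcal/mol in free energy (low modes after Grimme, 1 M) above the reactant at its lowest located minimum at ωB97M-V/def2-TZVP//B3LYP-D3(BJ)/def2-SVP in the gas phase.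

Turning to the level of theory, on the geometries optimised at B3LYP-D3(BJ)/def2-SVP, the saddle point's and those of the minima on both sides, the barrier in electronic energy above the reactant at its lowest located minimum in the gas phase comes to 14.7 kcal/mol at B3LYP-D3(BJ)/def2-SVP, 13.1 kcal/mol at B3LYP-D3(BJ)/def2-TZVP, 20.2 kcal/mol at M06-2X/def2-TZVP, 17.3 kcal/mol at PBE0-D3(BJ)/def2-TZVP and 19.7 kcal/mol at ωB97M-V/def2-TZVP. Pair by pair, set against B3LYP-D3(BJ)/def2-SVP, B3LYP-D3(BJ)/def2-TZVP//B3LYP-D3(BJ)/def2-SVP lowers the barrier, counted from the reactant at its lowest located minimum, by 1.6 kcal/mol, both in electronic energy in the gas phase. In the second pair, set against B3LYP-D3(BJ)/def2-SVP, PBE0-D3(BJ)/def2-TZVP//B3LYP-D3(BJ)/def2-SVP raises the barrier, counted from the reactant at its lowest located minimum, by 2.6 kcal/mol, both in electronic energy in the gas phase. In the third pair, set against B3LYP-D3(BJ)/def2-SVP, M06-2X/def2-TZVP//B3LYP-D3(BJ)/def2-SVP raises the barrier, counted from the reactant at its lowest located minimum, by 5.5 kcal/mol, both in electronic energy in the gas phase.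

That leaves where the step leads. The step has a reaction energy in electronic energy between the minima at the two ends of the path at B3LYP-D3(BJ)/def2-SVP in the gas phase that comes to -53.8 kcal/mol. It also has a reaction energy in electronic energy between the minima at the two ends of the path at ωB97M-V/def2-TZVP//B3LYP-D3(BJ)/def2-SVP in the gas phase that comes to -47.5 kcal/mol. It further has a reaction energy in electronic energy between the separate, relaxed molecules of the two sides at ωB97M-V/def2-TZVP//B3LYP-D3(BJ)/def2-SVP in the gas phase that comes to -43.0 kcal/mol. The blind forecast of -52.0 kcal/mol for the reaction energy in electronic energy between the separate, relaxed molecules of the two sides at ωB97M-V/def2-TZVP//B3LYP-D3(BJ)/def2-SVP in the gas phase lies 9.0 kcal/mol under the calculated value.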